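Study notes on one step, as drawn: `C/[CH:3]=[CH:4]/CCC/[CH:5]=[CH:2]/[CH:9]=[CH:6]/F>>C[C@@H:3]1[C@H:4]2CCC[C@@H:5]2[CH:2]=[CH:9][C@@H:6]1F`. The forecaster pictured the carbons from C5 through C2 and C9 to C6 as the diene and the C3-C4 double bond as the dienophile. The step drawn here, read from left to right, is an intramolecular Diels-Alder reaction.

Reading the drawing before anything else: C3 bears the methyl group, C6 bears the fluorine, and a chain of three methylene carbons ties C4 to C5. Two bonds form, C5-C4 and C6-C3. C5-C2, C9-C6 and C3-C4 each drop to a single bond, and C2-C9 rises to a double bond. The product as drawn holds a five-membered ring fused to a six-membered ring.

Now the forecast, starting with the height of the barrier. The forecaster judged both partners to be essentially unactivated hydrocarbon pi systems. It thought the fluorine a weak perturbation of the diene, and it expected the methyl group to add only a small cost. The forecaster reasoned that the tether would help the two partners meet, but that reaching the arrangement for the trans ring fusion would cost something. From all this it expected a barrier somewhat below that of a plain intermolecular pair of a diene and an alkene.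

Next, the two new bonds. The forecaster reasoned that C5-C4 should be the shorter and more advanced contact, since the tether would anchor it and its two carbons carry neither the fluorine nor the methyl group. It expected C6-C3 to trail, since the fluorine on C6 and the methyl on C3 should push that contact apart and the fluorine should make C6 a less willing partner.

Last, the position of the transition state along the path. The forecaster concluded that it should sit at roughly the midpoint, since the old pi bonds would be only partly broken and the new sigma bonds would still be long.

Over to the calculation, and to a convention for these notes. What follows is electronic energy at ωB97M-V/def2-TZVP on geometries from B3LYP-D3(BJ)/def2-SVP in the gas phase, with each barrier counted from the minimum at the reactant end of the path, wherever nothing else is named.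

How high is the step? The calculation puts it at a 26.2 kcal/mol barrier in electronic energy above the minimum at the reactant end of the path at ωB97M-V/def2-TZVP//B3LYP-D3(BJ)/def2-SVP in the gas phase. The blind forecast of 26.0 kcal/mol for the barrier in electronic energy above the minimum at the reactant end of the path at ωB97M-V/def2-TZVP//B3LYP-D3(BJ)/def2-SVP in the gas phase lies 0.2 kcal/mol under the calculated value and counts as a hit.

The whole step carries a -39.6 kcal/mol reaction energy in electronic energy between the minima at the two ends of the path at ωB97M-V/def2-TZVP//B3LYP-D3(BJ)/def2-SVP in the gas phase. The path has a single stage, and its saddle point carries a single imaginary frequency of 482i cm-1.

Where do the new bonds stand at the saddle point? The optimised structure has C5-C4 measuring 2.19 Å at the transition state. The forecast of 2.15 Å for C5-C4 is 0.04 Å shorter than the calculated value and counts as a hit. Across the other new bond the computed structure shows C6-C3 measuring 2.29 Å. The forecast of 2.40 Å for C6-C3 is 0.11 Å longer than the calculated value and counts as a hit. Set side by side, C6-C3 at the transition state, 2.29 Å, is longer than C5-C4, 2.19 Å. The product end gives the scale, with C5-C4 measuring 1.53 Å at the product end of the path and C6-C3 measuring 1.54 Å.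

How far have the bonds come? A word on terms first: by bond order is meant the Wiberg bond order in the IAO basis, by charge the IAO charge, at B3LYP-D3(BJ)/def2-SVP. The bond order of C5-C4 at the transition state, 0.36, and that of C6-C3, 0.33, are about the same. Along the old diene, the saddle point has a C2-C9 bond order of 1.38 at the transition state, next to a C5-C2 bond order of 1.47 and a C9-C6 bond order of 1.47. The dienophile bond shows a C4-C3 bond order of 1.49. C5-C4 stands at 37% of its change in bond order, and C6-C3 stands at 34% of its change in bond order. C5-C4 and C6-C3 are about equally far along at the transition state, and along the path C5-C4 and C6-C3 change together. On average the two forming bonds stand at 35% of their change in bond order at the transition state. The blind forecast that the transition state would be central does not hold: this is an early transition state.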